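A forecaster looking at this step had the drawn structures and the list of bonds that change in front of it, and held not one number from the calculation. The drawing is `N(C(=O)[C@@H](O)c1ccccc1[C@:3](OCC(F)(F)F)([NH2+:4]CCC)[O-:9])c1cc(ccc1)/C=C/c1nc(cs1)C(C)C.[nH:5]1cccc[c:7]1=[O:1]>>[C@@:3]([OH:9])(c1c(cccc1)[C@H](O)C(=O)Nc1cccc(c1)/C=C/c1scc(C(C)C)n1)(OCC(F)(F)F)[NH:4]CCC.[OH:1][c:7]1cccc[n:5]1`. In the reactants, the substrate carries a positive charge on N4 and a negative charge on O9, and both atoms are bonded to C3. N4 holds H4, and N5 of the pyridone holds H5. In the products, O9 holds the former H5, O1 holds the former H4, and the ring bears its hydrogen on oxygen. Two bonds form, O9-H5 and H4-O1, and two break, N4-H4 and N5-H5. The change drawn is a proton relay by way of 2-pyridone that turns a zwitterionic tetrahedral adduct into the neutral one.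

The forecaster reasoned that nothing in the gas phase would stabilise the charge-separated adduct. It reasoned that neutralising the two adjacent charges should release a great deal of energy. That release should more than pay for turning the pyridone into its hydroxy tautomer. The reactants were expected to lie tightly held on a shallow shelf, with both protons stretched toward their new partners. The forecaster inferred one figure for the barrier from that.

The forecaster reasoned that the basic alkoxide oxygen O9 would pull H5 first. It expected the bond from N5 to H5 to be clearly stretched at the saddle point. The forecaster thought that charge gathering on the ring would make O1 more basic. O1 should then draw H4 from N4. H4 should sit nearer to N4 than to O1 in the transition state. The forecaster concluded with one figure for N5-H5 and one for H4-O1.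

Now for what the calculation holds. The neural network potential OrbMol v2 gave energies and structures. Gas-phase free energy (Grimme's treatment of low modes, 1 atm and 298 K) is meant, counted from the minimum on the reactant side; in that minimum the molecules lie together as a single complex.

For this relay the calculation shows a 3.5 kcal/mol barrier. The blind guess of 2.5 kcal/mol for the barrier ended up 1.0 kcal/mol too low. Next comes a reaction energy that comes to -1.1 kcal/mol between the path's two minima, the products staying together as one complex. Just one starting conformer and arrangement of the partners was followed.

The geometry of the saddle point is the remaining question, and it comes with bond orders. The Wiberg bond orders come from GFN2-xTB. For H5, the transition state shows an N5-H5 bond order of 0.34 at the saddle and an O9-H5 bond order of 0.53. On the ring side, the optimised structures have N5-H5 at 1.04 Å in the path's first minimum and N5-H5 measuring 1.37 Å at the saddle point. The forecast of 1.25 Å for N5-H5 was 0.12 Å too short. On the adduct side, the new bond to H5 shows O9-H5 at 0.99 Å at the product end of the path and O9-H5 measuring 1.13 Å at the saddle.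

Two carbon-oxygen bonds come next, with a C3-O9 bond order of 1.11 and an O1-C7 bond order of 1.37.

That leaves H4. Its two partners at the saddle point carry an N4-H4 bond order of 0.64 and an H4-O1 bond order of 0.24. The bond it gives up has N4-H4 at 1.04 Å at the path's start and N4-H4 measuring 1.13 Å at the saddle. The new bond to H4 shows H4-O1 measuring 0.99 Å in the path's last minimum and H4-O1 measuring 1.42 Å in the transition structure. The forecast of 1.40 Å for H4-O1 came out 0.02 Å too short. The potential mimics ωB97M-V/def2-TZVPD. A shift fitted to DFT on similar steps lowered the energy of the saddle point by three tenths of a kcal/mol.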